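`O=[C:2](c1ccccc1)[C:7]([N:1]1[CH2:8][CH2:3][CH2:9][CH2:6][C@H:5]1[C:4](=O)NCCCCc1ccccc1)=O`

Two carbonyl-bearing groups sit next to the moving part. On the ring nitrogen N1 lies the amide carbonyl C7, and C7 is bonded to the ketone carbonyl C2, which carries a phenyl ring. On the ring carbon C5 lies the amide carbonyl C4, whose nitrogen carries a chain of methylene groups ending in a second phenyl ring. The molecule is `O=[C:2](c1ccccc1)[C:7]([N:1]1[CH2:8][CH2:3][CH2:9][CH2:6][C@H:5]1[C:4](=O)NCCCCc1ccccc1)=O`. The motion is a piperidine ring passing out of its chair. The ring runs through N1, C5, C6, C9, C3 and C8, and C5 is its sole substituted carbon. The neural network potential OrbMol v2 produced the energies and coordinates. The drawing leaves several matters open. Which chair does the ring start from, and which way does C4 point in it? What shape does the ring reach at the end of the step? Does the depth of its puckering change along the way? How far does the amide at C7-N1 twist at the transition state? What does the step cost in energy? The chair is the one in which C4 on C5 is equatorial. The ring starts as a chair and ends as a twist-boat. The ring's puckering amplitude moves from 0.58 Å through 0.57 Å in the transition state to 0.79 Å. The twist about C7-N1 (zero when flat) measures about 30° in the transition structure. The potential mimics ωB97M-V in def2-TZVPD. The energies along this path come next. The measure is gas-phase electronic energy, from the starting minimum. The step from the chair to the twist-boat has a barrier of 8.8 kcal/mol. The barrier rests on a single initial conformer. The end lies 3.3 kcal/mol above the start. From the twist-boat the ring meets a barrier of 5.5 kcal/mol for the way back. The other chair lies beyond this step and was not calculated.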